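How high a barrier separates the two structures of this step? Reactant and product are drawn in `c12ccccc1CC(n1nc(c3c1ncnc3N)-c1cc(cc([c:6]1)OC[CH:7]=[CH2:5])Cl)C2>>c1cc2CC(Cc2cc1)n1nc(c2c(ncnc12)N)-c1cc(cc2[c:6]1[C@H:7]([CH2:5])CO2)Cl`. The drawing shows a closure of a five-membered ring by an aryl radical at an allyl group.

What has to be known is which atoms change partners. In the reactant, C6 is the ring carbon that carries the unpaired electron, and it bears no substituent. One neighbour of C6 bears the ether oxygen; the other bears the fused bicyclic heterocycle, and chlorine stands on the ring carbon opposite C6. From the oxygen, a methylene group links to C7, which is double-bonded to the terminal carbon C5. The new bond is C7-C6. C5-C7 turns into a single bond. In the product, the oxygen sits in a five-membered ring, and C5 is a methylene group attached to C7, outside that ring.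

Two things stay open. How close have C6 and C7 come at the saddle point, and how much of the double bond between C5 and C7 is gone there? The reference for the second question is the reactant, with C5-C7 of length 1.32 Å at the reactant end of the path. The transition state shows C7-C6 at 2.36 Å at the saddle and C5-C7 measuring 1.34 Å at the saddle point. The product gives the comparison for both bonds: C7-C6 measuring 1.52 Å at the path's end, and C5-C7 measuring 1.48 Å at the end of the path.

Those are geometries; the opening question needs an energy. Energies are gas-phase electronic energy, counted from the minimum at the start of the path. Both energies and geometries stem from OrbMol v2 (a neural network potential). For this closure the computation gives a barrier of 1.8 kcal/mol. And where does the step finish? It comes out with a reaction energy of -34.9 kcal/mol, from the first minimum to the last. A single initial conformer lies behind the barrier. The potential approximates ωB97M-V with def2-TZVPD.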